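The forecaster thought first of a four-centre addition, in which the two hydrogen atoms would leave each other while each finds a carbon atom. The drawn structures say what has to happen. Partner A is `[H][H]`, which bears Ha and Hb, and partner B is `N=[C:2]=[C:5]=N`, which bears C2 and C5. In the product `[H]/N=[CH:2]\[CH:5]=N/[H]` each of the two inner carbon atoms carries one new hydrogen atom, and both carbon-nitrogen double bonds are still drawn. C5-Ha forms, C2-Hb forms, and Ha-Hb breaks. The reacting atoms Ha, Hb, C2 and C5 make a ring of four atoms at the transition state.

How costly should such a ring be? The forecaster reasoned that the filled orbital of the hydrogen molecule and the empty orbital of the carbon-carbon double bond would overlap poorly in a rectangular arrangement. It reasoned that a plain alkene would therefore pay very dearly. The forecaster argued that the central double bond of the cumulated chain should be weak, and that the two imino groups could spread charge. It thought that the conjugation of the product would help as well. The forecaster concluded that the barrier should come out below that of a plain alkene.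

What should the saddle point look like? The forecaster pictured the bond between the hydrogen atoms as stretched and still in being, and it pictured the new bonds to carbon as longer than they would finally be. The forecaster judged that the transition state would be central.

The geometry comes first. For the new bond at C5, the optimised saddle point has a C5-Ha distance of 1.57 Å at the transition state, against a C5-Ha distance of 1.11 Å at the product end of the path. On this distance, the blind forecast of 1.35 Å for C5-Ha at the transition state is 0.22 Å shorter than the calculated value. Its twin can be set beside it: C5-Ha at the transition state, 1.57 Å, and C2-Hb, 1.57 Å, are about the same.

What of the bond that is given up? The hydrogen molecule starts with an Ha-Hb distance of 0.76 Å at the reactant end of the path, and the calculation finds an Ha-Hb distance of 0.98 Å at the transition state. The forecast of 1.05 Å for Ha-Hb is 0.07 Å longer than the calculated value and counts as a hit.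

Which motion carries the system over the top? The saddle point has a single imaginary frequency of 1540i cm-1. Within that mode, of the stretching of the three forming and breaking bonds in the imaginary mode, Ha-Hb makes up 44%, and of the stretching of the three forming and breaking bonds in the imaginary mode, C5-Ha makes up 28%.

How far have the bonds come? A convention is needed here: bond orders are Wiberg bond orders in the IAO basis and charges are IAO charges, at B3LYP-D3(BJ)/def2-SVP. By that count, C5-Ha stands at 37% of its change in bond order at the transition state, and Ha-Hb stands at 56% of its change in bond order. For the two new bonds, at the transition state, C2-Hb and C5-Ha are about equally far along, and along the path C2-Hb and C5-Ha change together. Over all of them, the three forming and breaking bonds have made 43% of their change in bond order on average at the transition state. The carbon-carbon link is found as C5-C2 with a bond order of 1.29. As to where the saddle point lies on the path, the blind forecast that the transition state would be central holds: the transition state is central.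

Does charge pass between the two molecules? In the computed structure partner A has given up 0.08 e of charge at the transition state. For the frontier orbitals, the gap from the HOMO of partner A to the LUMO of partner B at B3LYP-D3(BJ)/def2-SVP, 8.9 eV, is larger than the gap from the HOMO of partner B to the LUMO of partner A at B3LYP-D3(BJ)/def2-SVP, 7.8 eV.

There remains the height of the climb and what lies beyond it. For what comes next, energies are given in electronic energy at M06-2X/def2-TZVP//B3LYP-D3(BJ)/def2-SVP in the gas phase, unless something else is named, and a barrier is counted from the complex of the two partners. From one end of the path to the other the calculation gives a reaction energy of -59.1 kcal/mol in electronic energy between the minima at the two ends of the path at M06-2X/def2-TZVP//B3LYP-D3(BJ)/def2-SVP in the gas phase. The way over the four-membered ring costs a 46.6 kcal/mol barrier in electronic energy above the complex of the two partners at M06-2X/def2-TZVP//B3LYP-D3(BJ)/def2-SVP in the gas phase. For this energy, the blind forecast of 62.0 kcal/mol for the barrier in electronic energy above the complex of the two partners at M06-2X/def2-TZVP//B3LYP-D3(BJ)/def2-SVP in the gas phase lies 15.4 kcal/mol over the calculated value.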